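`[CH3:7][OH:5].C[C@H](C(F)(F)F)[CH:8]=[O:3]>>[CH2:7]=[O:5].C[C@H](C(F)(F)F)[CH2:8][OH:3]`

`[CH3:7][OH:5].C[C@H](c1ccoc1)[CH:8]=[O:3]>>[CH2:7]=[O:5].C[C@H](c1ccoc1)[CH2:8][OH:3]`

One class holds both reactions shown: taken from left to right as drawn, either one is an uncatalysed transfer of two hydrogens from an alcohol to a carbonyl group.

Common to both reactions: the left-hand side holds methanol, with H7 on C7 and H5 on O5, and an aldehyde, whose carbonyl carbon C8 is double-bonded to O3. The right-hand side holds formaldehyde, made up of C7 and O5 and its remaining hydrogens, and a primary alcohol, in which C8 carries the former H7 and O3 carries the former H5. Bond bookkeeping, once for both: H7-C8 and H5-O3 are new on the right-hand side, and H7-C7 and O5-H5 are gone. That makes two bonds formed and two broken. C7-O5 rises to a double bond, and C8-O3 drops to a single bond.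

Now the one change of group. In the trifluoromethyl member, the carbon attached to C8 bears a methyl group, a hydrogen and the trifluoromethyl group. In the 3-furyl member, the same carbon bears a methyl group, a hydrogen and a 3-furyl group, a five-membered ring with one oxygen, joined through a ring carbon. The changed group is bonded to that carbon, so it sits next to C8, with one carbon between them, on each side of both reactions.

What is compared throughout is the electronic reaction energy at B3LYP-D3(BJ)/def2-SVP; the same structures, those optimised in the gas phase, are used in both media; lower means further towards the negative; at 1.0 kcal/mol or less apart, two reaction energies are too close to call; one definition serves both members: right-hand side less left-hand side, taken between the separate, relaxed molecules of the two sides.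

Taken in the gas phase, the reaction energy is 1.5 kcal/mol in the trifluoromethyl member's case and 3.7 kcal/mol in the 3-furyl member's: a difference of 2.2 kcal/mol, and the trifluoromethyl member lies lower.

The reaction energies in a conductor-like polarizable continuum model of toluene are 2.0 kcal/mol (the trifluoromethyl member) and 4.3 kcal/mol (the 3-furyl member); the trifluoromethyl member's reaction energy is the lower of the two, by 2.3 kcal/mol.

The difference, the 3-furyl member's reaction energy less the trifluoromethyl member's, is itself a reaction energy: that of a formal exchange, the 3-furyl member's reaction run forwards and the trifluoromethyl member's run backwards.

Between the gas phase and the conductor-like model of toluene the shifts in reaction energy are +0.5 kcal/mol for the trifluoromethyl member, +0.6 kcal/mol for the 3-furyl member: the difference goes from +2.2 kcal/mol to +2.3 kcal/mol, a change of 0.1 kcal/mol.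

Within the class (242 counted pairs from 215 reactions), a reaction energy shifts by 0.5 kcal/mol in the median, a difference by 0.3 kcal/mol (sizes only); eight in ten differences change by 0.6 kcal/mol at most; a lower member is named in the gas phase in 153 pairs; in the conductor-like model of toluene that member stays lower in 146, gives way in none, and the call is too close in 7; this pair was itself counted.

Looking ahead to the next pair of this class, the difference in the gas phase serves as the estimate in the conductor-like model of toluene, to within 0.6 kcal/mol eight times out of ten; in 146 of the 153 ranked pairs the lower member stays the same; single reaction energies are shifted more, but less than twice as much: 0.5 kcal/mol against 0.3 kcal/mol in the median; the counts compare one setting with the other and give no verdict on the continuum model.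

Held against that rule, this pair's difference changes by 0.1 kcal/mol, within the rule's 0.6 kcal/mol; and the trifluoromethyl member keeps the lower reaction energy from the gas phase to the conductor-like model of toluene.

How often such an estimate holds was counted on some computed cases of the class; for further cases it may hold less often.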